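Which bonds have to be made and broken in `CC(=O)O[CH:4]=[CH2:1].Fc1cc(F)cc([C:8](=[O:2])[O:5][OH:10])c1>>CC(=O)O[C@H:4]1[CH2:1][O:10]1.Fc1cc(F)cc([C:8]([OH:2])=[O:5])c1`? The step drawn here, read from left to right, is an epoxidation of an alkene by a peracid (the Prilezhaev reaction). The new bonds are C1-O10, C4-O10 and H10-O2; the bonds that are gone are O10-H10 and O10-O5. What are the molecules on the left? One is vinyl acetate, an acetate ester whose single-bonded oxygen carries the two-carbon unit of C4 and C1, joined by a double bond. C4 is the carbon bonded to that ester oxygen, and it bears one hydrogen; C1 is the methylene end, with two hydrogens. The other is the peracid, built on a benzene ring with two fluorines, each meta to the ring carbon that bears C8. C8 holds O2 by a double bond and O5 by a single bond, and O5 is joined to O10, which carries H10. What do you find on the right? O10 passes from O5 to the two alkene carbons and closes a three-membered ring with C4 and C1, which makes this product an epoxide. C1-C4 drops to a single bond inside that ring. You will see C4 drawn as a stereocentre, bearing O10, C1, the ester oxygen and a hydrogen. And where does H10 end up? H10 passes from O10 to O2. C8-O2 drops to a single bond and O5-C8 rises to a double bond, which gives you the second product, a carboxylic acid with O2 as its hydroxyl oxygen and O5 as its carbonyl oxygen. A reaction energy is the difference between the separate, relaxed molecules of the two sides; the geometries come from B3LYP-D3(BJ)/def2-SVP and stay the same at both levels; all energies are electronic energies in the gas phase. This step's reaction energy reads -49.1 kcal/mol at B3LYP-D3(BJ)/def2-SVP and -51.6 kcal/mol at ωB97M-V/def2-TZVP; that is a shift of -2.5 kcal/mol. In this class, with 503 steps counted, the median shift is -2.0 kcal/mol and eight of ten fall between -2.8 kcal/mol and -1.4 kcal/mol; this step, one of those counted, lies inside that span. For a further step of this class, take 2.0 kcal/mol off the value at B3LYP-D3(BJ)/def2-SVP, and the result estimates that step's reaction energy at ωB97M-V/def2-TZVP, allowing 0.8 kcal/mol, as far as that span reaches from the median; it is the shift's spread that the margin measures: how near either level comes to the true value is another matter. On this step: -49.1 kcal/mol less 2.0 kcal/mol gives -51.1 kcal/mol; the value computed at ωB97M-V/def2-TZVP is -51.6 kcal/mol, 0.5 kcal/mol away, inside the margin.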